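The bonds to make and break carry their atom labels in the reaction `CC(C)[N:4]=[N+:9]=[N-:1].CCS(=O)(=O)[C:7]#[N:5]>>CCS(=O)(=O)[c:7]1[n:4](C(C)C)[n:9][n:1][n:5]1`. The step drawn here, read from left to right, is a 1,3-dipolar cycloaddition of an organic azide to a cyano group. Two bonds form: N4-C7 joins the substituted end of the azide to the cyano carbon, and N1-N5 joins the free end of the azide to the cyano nitrogen. No bond breaks outright, and the product holds every atom of both reactants. C7-N5 is drawn as a triple bond on the left and as a ring bond on the right. The first reactant is isopropyl azide, a chain of three nitrogens: N4 carries the isopropyl group, N9 in the middle has a formal positive charge, and N1 at the end has a formal negative charge. Its partner is ethanesulfonyl cyanide, in which C7 is bonded to the sulfur of the ethylsulfonyl group and N5 has C7 as its one neighbour. The product is a single neutral molecule built on a five-membered ring of C7, N4, N9, N1 and N5, with four nitrogens and one carbon. In that ring N4 bears the isopropyl group and C7 the ethylsulfonyl group, on neighbouring ring atoms, while N1 and N5 carry no substituent. All energies are electronic energies in the gas phase; by reaction energy is meant the difference between the separate, relaxed molecules of the two sides; the two levels differ in how the energy is computed, not in the structures: the geometries are those of B3LYP-D3(BJ)/def2-SVP. This step's reaction energy is -40.6 kcal/mol at M06-2X/def2-TZVP and -43.3 kcal/mol at ωB97M-V/def2-TZVP: the reaction energy shifts by -2.7 kcal/mol. For this class (31 counted steps), the median shift is -3.2 kcal/mol, with eight of ten between -4.2 kcal/mol and -2.4 kcal/mol; among those counted, this step lies inside that span. For a further step in this class, its reaction energy at M06-2X/def2-TZVP less 3.2 kcal/mol stands for the one at ωB97M-V/def2-TZVP, allowing 1.0 kcal/mol, as far as that span reaches from the median; it is the shift's spread that the margin measures: how near either level comes to the true value is another matter. Worked on this step, -40.6 kcal/mol less 3.2 kcal/mol makes -43.8 kcal/mol; the calculation at ωB97M-V/def2-TZVP has -43.3 kcal/mol; the difference, 0.5 kcal/mol, is inside the margin; without the median shift the two values lie 2.7 kcal/mol apart.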